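Which groups sit at the reacting atoms in `C[C:8]#[N+:7][C-:6](C(F)(F)F)[C:1](C)=[O:5]>>C[c:8]1[n:7][c:6](C(F)(F)F)[c:1](C)[o:5]1`? C8 carries a methyl group and a triple bond to N7. N7 carries the formal positive charge and is bonded to C6, which carries the formal negative charge and a trifluoromethyl group. C6 is bonded to C1, the carbonyl carbon, which bears a methyl group and a double bond to O5.

As drawn, from left to right, this step is a ring closure of a C-acyl nitrile ylide to an oxazole.

What is each molecule? The left side is an open chain with two formal charges, its atoms C8, N7, C6, C1 and O5 in a row. The right side is an oxazole, uncharged as drawn. That oxazole is a five-membered ring.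

Which bonds are new, and which are gone? C8-O5 forms and joins the two ends of the chain. No connection between two atoms is lost. C1-O5 drops to a single bond. C6-C1 rises to a double bond. C8-N7 is a double bond on the product side in place of a triple bond. The formal charges on N7 and C6 are gone.

All energies are electronic energies in the gas phase; reaction energies are differences between the reactant and the product, each at its lowest located minimum; one set of geometries, optimised at B3LYP-D3(BJ)/def2-SVP, serves both levels.

For this step the calculation gives a reaction energy of -41.0 kcal/mol at B3LYP-D3(BJ)/def2-SVP and of -39.3 kcal/mol at B3LYP-D3(BJ)/def2-TZVP; the shift is +1.7 kcal/mol.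

In this class, with 54 steps counted, the median shift is +2.3 kcal/mol, with eight of ten between +1.6 kcal/mol and +3.0 kcal/mol; this step, one of those counted, lies inside that span.

For a further step in this class, the class's rule gives that step's reaction energy at B3LYP-D3(BJ)/def2-TZVP as the one at B3LYP-D3(BJ)/def2-SVP plus 2.3 kcal/mol, usually to within 0.7 kcal/mol (how far that span reaches from its median); it is the shift's spread that the margin measures: how near either level comes to the true value is another matter.

Applied to this step, the rule turns -41.0 kcal/mol into -38.7 kcal/mol (plus 2.3 kcal/mol); the calculation at B3LYP-D3(BJ)/def2-TZVP has -39.3 kcal/mol, 0.6 kcal/mol away, inside the margin; the rule aside, 1.7 kcal/mol separates the value at B3LYP-D3(BJ)/def2-SVP from the value at B3LYP-D3(BJ)/def2-TZVP.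

How often such an estimate holds was counted on some computed cases of the class; for further cases it may hold less often.

B3LYP-D3(BJ)/def2-TZVP puts this step's reaction energy too high: on the same geometries ωB97M-V/def2-TZVP gives -48.1 kcal/mol.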